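What stands on the reacting atoms? Drawn out, the step is `Br[C:4]([CH:2]=[CH2:6])=[CH2:5].CO[C:7]1=[CH:9]CCC1=O>>CO[C@:7]12C(=O)CC[C@H:9]1[CH2:6][CH:2]=[C:4](Br)[CH2:5]2`. Bromine sits on C4, which is bonded to C2 and to the methylene end C5. C6 is the other methylene end. The methoxy group sits on C7, and C7 is also bonded to the carbonyl carbon. C9 carries one hydrogen, and C7 and C9 belong to a five-membered ring.

The step drawn here, read from left to right, is a Diels-Alder reaction.

Which bonds change? C6-C9 forms and C5-C7 forms. C2-C4 rises to a double bond. C6-C2 drops to a single bond, as do C4-C5 and C9-C7.

How high should the barrier be? The forecaster reasoned that the carbonyl group would activate the double bond between C7 and C9. It reasoned that the methoxy group on C7 would partly offset this and make the new bond at C7 costlier. The forecaster expected the bromine on C4 to make the diene a somewhat weaker partner. Joining the bromine side of the diene to the methoxy carbon was thought to be a poor electronic match, so the barrier should stand somewhat above that of a plain diene and enone.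

And the energy of the whole step? The forecaster reasoned that turning two pi bonds into two sigma bonds would be strongly downhill. It expected the new quaternary centre and the fused rings to trim that gain.

What does the climb come to? What follows is electronic energy at ωB97M-V/def2-TZVP on geometries from B3LYP-D3(BJ)/def2-SVP in the gas phase, with each barrier counted from the separated molecules, wherever nothing else is named. The calculation gives a barrier of 20.4 kcal/mol in electronic energy above the separated molecules at ωB97M-V/def2-TZVP//B3LYP-D3(BJ)/def2-SVP in the gas phase. The blind forecast of 25.0 kcal/mol for the barrier in electronic energy above the separated molecules at ωB97M-V/def2-TZVP//B3LYP-D3(BJ)/def2-SVP in the gas phase came out 4.6 kcal/mol too high.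

Where does the count begin? A second starting point is the complex of the two partners, which brings a barrier of 22.5 kcal/mol in electronic energy above the complex of the two partners at ωB97M-V/def2-TZVP//B3LYP-D3(BJ)/def2-SVP in the gas phase. Counted from the complex of the two partners the barrier in electronic energy at B3LYP-D3(BJ)/def2-SVP in the gas phase is 5.0 kcal/mol higher than counted from the separated molecules. One caution: in a basis of this size each partner borrows the other's basis functions once the two are close, which lowers the complex and the transition state by a few kcal/mol against the separated molecules (basis-set superposition).

What does the choice of method do to the same structures? Keeping the structures of the saddle point and of the minima on both sides as B3LYP-D3(BJ)/def2-SVP gave them, the barrier in electronic energy above the separated molecules in the gas phase is 11.5 kcal/mol at B3LYP-D3(BJ)/def2-SVP, 19.6 kcal/mol at M06-2X/def2-TZVP, 10.1 kcal/mol at PBE0-D3(BJ)/def2-SVP, 15.8 kcal/mol at ωB97X-D/def2-SVP and 20.4 kcal/mol at ωB97M-V/def2-TZVP. Taken one at a time, in electronic energy in the gas phase, the change from B3LYP-D3(BJ)/def2-SVP to M06-2X/def2-TZVP//B3LYP-D3(BJ)/def2-SVP raises the barrier, counted from the separated molecules, by 8.1 kcal/mol. Next in the comparison, in electronic energy in the gas phase, the change from B3LYP-D3(BJ)/def2-SVP to ωB97X-D/def2-SVP//B3LYP-D3(BJ)/def2-SVP raises the barrier, counted from the separated molecules, by 4.3 kcal/mol. And on the same structures, in electronic energy in the gas phase, the change from B3LYP-D3(BJ)/def2-SVP to PBE0-D3(BJ)/def2-SVP//B3LYP-D3(BJ)/def2-SVP lowers the barrier, counted from the separated molecules, by 1.4 kcal/mol.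

What does a surrounding continuum do? In the first medium, the barrier, counted from the separated molecules, rises by 1.1 kcal/mol on the way from the gas phase into a conductor-like polarizable continuum model of toluene, at B3LYP-D3(BJ)/def2-SVP, in electronic energy. Under its other model, the barrier, counted from the separated molecules, rises by 1.2 kcal/mol on the way from the gas phase into the SMD (solvation model based on density) continuum model of toluene, at B3LYP-D3(BJ)/def2-SVP, in electronic energy. In the second medium, the barrier, counted from the separated molecules, rises by 2.1 kcal/mol on the way from the gas phase into a conductor-like polarizable continuum model of acetonitrile, at B3LYP-D3(BJ)/def2-SVP, in electronic energy. Under the other model of that one, the barrier, counted from the separated molecules, rises by 1.5 kcal/mol on the way from the gas phase into the SMD (solvation model based on density) continuum model of acetonitrile, at B3LYP-D3(BJ)/def2-SVP, in electronic energy.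

Where does the step lead? The path closes with a reaction energy of -38.6 kcal/mol in electronic energy between the minima at the two ends of the path at ωB97M-V/def2-TZVP//B3LYP-D3(BJ)/def2-SVP in the gas phase. The step also has a reaction energy of -34.1 kcal/mol in electronic energy between the minima at the two ends of the path at B3LYP-D3(BJ)/def2-SVP in the gas phase. The two sides show a reaction energy of -40.7 kcal/mol in electronic energy between the separate, relaxed molecules of the two sides at ωB97M-V/def2-TZVP//B3LYP-D3(BJ)/def2-SVP in the gas phase. The blind forecast of -36.0 kcal/mol for the reaction energy in electronic energy between the separate, relaxed molecules of the two sides at ωB97M-V/def2-TZVP//B3LYP-D3(BJ)/def2-SVP in the gas phase came out 4.7 kcal/mol too high.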